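The path begins at its reactant end, before any bond has started to change, with one neutral molecule, and it ends with two separate products. The reaction as drawn is `C[n:2]1[n:9][n:5][c:8](-c2ccc(-c3ccco3)o2)[n:3]1>>C[N-:2][N+:3]#[C:8]c1ccc(-c2ccco2)o1.[N:9]#[N:5]`. As drawn, from left to right, this step is a loss of dinitrogen from a 2,5-disubstituted tetrazole to a nitrile imine. The reactant holds a five-membered ring of four nitrogen atoms and one carbon atom. Walking round it, N2 is bonded to N9, N9 to N5, N5 to C8, C8 to N3, and N3 back to N2. N2 carries a methyl group. C8 carries a furan ring, attached through a carbon next to the furan oxygen; the other carbon next to that oxygen carries a second furan ring, again attached through a carbon next to its oxygen. N9, N5 and N3 carry no substituent and no hydrogen. N2 stands between N9 and N3, and C8 stands between N5 and N3, so N3 is the one ring nitrogen bonded to both substituted ring atoms, while N9 and N5 form the unsubstituted pair. Two bonds break in this step, C8-N5 and N2-N9, and no new bond is drawn between separate atoms. C8-N5 breaks at the carbon that bears the furan rings. N2-N9 breaks at the nitrogen that bears the methyl group. N9 and N5 stay bonded to each other and depart as dinitrogen, `[N:9]#[N:5]`. N9-N5 rises to a triple bond. The other three ring atoms stay connected as an open chain of N2, N3 and C8 in the product `C[N-:2][N+:3]#[C:8]c1ccc(-c2ccco2)o1`. C8-N3 rises to a triple bond. In that product N3 carries a formal positive charge and N2 a formal negative charge. N2 ends with two bonds, to the methyl carbon and to N3, and C8 ends with two bonds, to N3 and to the furan carbon. Each substituent stays on its atom throughout, and neither furan ring holds a bond that breaks. Counted from the minimum at the reactant end of the path, the energies are electronic, at B3LYP-D3(BJ)/def2-SVP in the gas phase; how far a bond has come is measured by the share made of its change in Wiberg bond order from end to end of the path. The step has a barrier of 43.4 kcal/mol and a reaction energy of +21.3 kcal/mol. The saddle point has C8-N5 at 1.81 Å (bond order 0.53) and N2-N9 at 2.09 Å (bond order 0.37). On the mean the two breaking bonds have come 66% of their way at the saddle point; the 328 steps of its class computed alike show a median of 68%, eight of ten between 67% and 71%: this step lies at the lower edge of that span, within a point of its end. Halved at the median of their reaction energies, +20.2 kcal/mol, these steps show a median of 68% at the saddle points of the less uphill half and of 68% in the other half: within a point of each other: in this class the two halves do not part; this step is of the more uphill half. From class to class: of the 167 classes computed alike, the third whose median reaction energies are the most downhill (-107.9 kcal/mol to -35.0 kcal/mol) has its classes' saddle points at a median of 26%, the middle third 39%, the third at the uphill end (-7.8 kcal/mol to +38.4 kcal/mol) 51%; this step's class, at +20.2 kcal/mol, is of the last third; for related steps textbooks know this direction, the more downhill the earlier the saddle point, as the Hammond postulate. On a next step of this step's class allow for 3 points to either side of the class's median: eight of ten or more of its steps lie within that.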